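One bond has to be made and one broken in the reaction as drawn: `C[BH-:3](C)[O+:5]=[CH:6]Cc1ccc(Cl)cc1>>C[B:3](C)[O:5][CH2:6]Cc1ccc(Cl)cc1`. H3-C6 forms. B3-H3 breaks. As drawn, from left to right, this step is a hydride shift from boron to carbon in the Lewis adduct of a borane and a carbonyl compound.

The reactant `C[BH-:3](C)[O+:5]=[CH:6]Cc1ccc(Cl)cc1` is one molecule that carries two formal charges. B3 is a boron atom with a formal negative charge, and it has four partners: two methyl groups, H3 and O5. O5 carries a formal positive charge and stands between the two reacting centres, with a single bond to B3 and a double bond to C6. C6 is the carbon of that double bond. Besides O5 it bears a hydrogen of its own and a methylene group, and this methylene links it to a benzene ring with a chlorine atom para to the point of attachment. H3 begins on B3 and ends on C6, and these two atoms are linked through O5 in the chain B3, O5, C6. The two methyl groups, the methylene group, the benzene ring and the chlorine atom stand outside the list of bonds that change. C6-O5 drops to a single bond. B3-O5 is drawn as a single bond on both sides. The product `C[B:3](C)[O:5][CH2:6]Cc1ccc(Cl)cc1` is neutral, with a formal charge on none of its atoms. New in it is the H3-C6 bond: C6 now bears the former H3, its own hydrogen, O5 and the methylene group, while B3 bears the two methyl groups and O5, three partners in all.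

Electronic energies in the gas phase, barriers from the reactant at its lowest located minimum; both levels on geometries from B3LYP-D3(BJ)/def2-SVP. -0.3 kcal/mol: by so much this step's barrier moves from M06-2X/def2-TZVP, 10.4 kcal/mol, to ωB97M-V/def2-TZVP, 10.1 kcal/mol. Of its class 151 steps are computed alike: for them that move has a median of 0.0 kcal/mol, and eight of ten lie between -0.3 kcal/mol and +0.3 kcal/mol: this step lies at the lower edge of that span. Between M06-2X/def2-TZVP and ωB97M-V/def2-TZVP the class's median move is small, 0.0 kcal/mol: on a next step of this class computed alike it is the allowance that counts: 0.3 kcal/mol around the barrier at M06-2X/def2-TZVP with the median added, as in eight of ten or more of these steps. This step's own sum, 10.4 kcal/mol, misses its barrier at ωB97M-V/def2-TZVP by 0.3 kcal/mol: within the allowance; with nothing added the two barriers lie 0.3 kcal/mol apart; this step is itself among the 151 steps counted.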